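`CO[B:6](OC)[CH2:1]/[CH:5]=[CH:4]/Cl.FC(F)[CH:2]=[O:7]`

On seeing the structures, the forecaster thought of a single cyclic move: C4 would attach to C2, O7 would bind to B6, and C1-B6 would let go.

As drawn, from left to right, this step is an allylboration of an aldehyde.

Partner A is `CO[B:6]([CH2:1]/[CH:5]=[CH:4]/Cl)OC`, which bears C1, C4, C5 and B6, and partner B is `[O:7]=[CH:2]C(F)F`, which bears C2 and O7. In partner A, B6 carries two methoxy groups and C1. C1 is joined to C5, and C5 is double-bonded to C4, which bears the chlorine. In partner B, the carbonyl carbon C2 carries the difluoromethyl group. As drawn, C4-C2 and B6-O7 form and C1-B6 breaks. C5-C1 rises to a double bond, C4-C5 drops to a single bond, and O7-C2 drops to a single bond. At the transition state B6, C1, C5, C4, C2 and O7 make up a ring of six atoms, a boat.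

The forecaster reasoned that the boat would carry a penalty on the barrier. The two methoxy groups should feed lone-pair density into boron, and that should blunt its acidity and raise the barrier somewhat. The difluoromethyl group should make C2 a better electrophile and lower the barrier. The chlorine on C4 was thought to pull density from that end and partly offset this gain. The forecaster judged the height of the barrier from these effects and the boat penalty. For the geometry, the forecaster assumed that B6-O7 would be close to made at the transition state, while C4-C2 would still be long. It expected C1-B6 to be only partly stretched. From this mix it concluded that the transition state would be central.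

Now the calculation. The saddle point has a single imaginary frequency of 296i cm-1, and the path has a single stage. The new bonds give a yardstick: the path finishes with C4-C2 measuring 1.54 Å at the product end of the path and B6-O7 measuring 1.37 Å.

Back at the saddle point, the optimised structure has C4-C2 measuring 2.33 Å at the transition state. The forecast of 2.25 Å for C4-C2 is 0.08 Å shorter than the calculated value and counts as a hit.

The contact between boron and oxygen comes in with B6-O7 measuring 1.61 Å. The forecast of 1.60 Å for B6-O7 is 0.01 Å shorter than the calculated value and counts as a hit.

The boron-carbon bond has C1-B6 measuring 1.60 Å at the reactant end of the path and C1-B6 measuring 1.76 Å at the transition state.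

By bond order is meant the Wiberg bond order in the IAO basis, by charge the IAO charge, at B3LYP-D3(BJ)/def2-SVP. How far have the three bonds come at the saddle point? C4-C2 stands at 26% of its change in bond order at the transition state, while B6-O7 stands at 57% of its change in bond order. C1-B6 stands at 27% of its change in bond order. The three forming and breaking bonds have made 37% of their change in bond order on average. The structure carries a synchronicity of 0.73 at the transition state. The blind forecast that the transition state would be central does not hold: the transition state is early.

Now the energies. Barriers are counted from the complex of the two partners; unless something else is named they are given in enthalpy, in the gas phase, at ωB97M-V/def2-TZVP//B3LYP-D3(BJ)/def2-SVP.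

Start with the orbitals of the two partners, where the frontier levels include the HOMO of partner A at -6.5 eV at B3LYP-D3(BJ)/def2-SVP and the LUMO of partner B at -1.9 eV at B3LYP-D3(BJ)/def2-SVP. The gap from the HOMO of partner A to the LUMO of partner B at B3LYP-D3(BJ)/def2-SVP, 4.5 eV, is smaller than the gap from the HOMO of partner B to the LUMO of partner A at B3LYP-D3(BJ)/def2-SVP, 7.9 eV.

Next comes the cost of bending each partner into shape. The electronic distortion energy of partner B at B3LYP-D3(BJ)/def2-SVP in the gas phase, 7.8 kcal/mol, is smaller than that of partner A, 34.9 kcal/mol. Against that stands an electronic interaction energy of -37.8 kcal/mol between the two distorted partners at the transition state at B3LYP-D3(BJ)/def2-SVP in the gas phase. The 34.9 kcal/mol of electronic energy to distort partner A, the 7.8 kcal/mol of electronic energy to distort partner B and the electronic interaction energy of -37.8 kcal/mol between them add up to the barrier of 4.9 kcal/mol in electronic energy above the separated molecules at B3LYP-D3(BJ)/def2-SVP in the gas phase.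

Over the whole step, the calculation gives a -38.8 kcal/mol reaction energy in enthalpy between the minima at the two ends of the path at ωB97M-V/def2-TZVP//B3LYP-D3(BJ)/def2-SVP in the gas phase.

The climb from the complex comes out as an 18.3 kcal/mol barrier in enthalpy above the complex of the two partners at ωB97M-V/def2-TZVP//B3LYP-D3(BJ)/def2-SVP in the gas phase. The blind forecast of 17.0 kcal/mol for the barrier in enthalpy above the complex of the two partners at ωB97M-V/def2-TZVP//B3LYP-D3(BJ)/def2-SVP in the gas phase lies 1.3 kcal/mol under the calculated value and counts as a hit.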